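`C[C:1]1=[C:5](c2ncco2)[CH2:6][C:9](=[O:4])[CH2:3]1>>C[C:1]([C:5](c1ncco1)=[CH2:6])=[CH2:3].[C-:9]#[O+:4]`

`C[C:1]1=[C:5](CC#N)[CH2:6][C:9](=[O:4])[CH2:3]1>>C[C:1]([C:5](CC#N)=[CH2:6])=[CH2:3].[C-:9]#[O+:4]`

One class holds both reactions shown: taken from left to right as drawn, either one is a cheletropic loss of carbon monoxide from a cyclic ketone to a diene.

Same in both: the left-hand side is one molecule, a five-membered ring of C1, C5, C6, C9 and C3, with a methyl group on C1 and the carbonyl C9-O4 in the ring between the methylene carbons C6 and C3. The right-hand side is two molecules, an open-chain diene and carbon monoxide. C6-C9 and C3-C9 are lost, and the ring with them. C9 and O4 make up the carbon monoxide, drawn with a triple bond, a negative formal charge on C9 and a positive one on O4. C6-C5 and C1-C3 each rise to a double bond, and C5-C1 drops to a single bond. C6 and C3 are now the methylene ends of the diene, with C5 and C1 as its inner carbons. The one group that changes sits on C5. The oxazol-2-yl member has an oxazol-2-yl ring there; the cyanomethyl member has a methylene carrying a cyano group, with that methylene between C5 and the cyano group. On both sides of each reaction the group is bonded directly to C5, an atom whose bonds change, and C5 is next to C6 and C1.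

One definition serves both members: right-hand side less left-hand side, taken between the separate, relaxed molecules of the two sides; two reaction energies within 1.0 kcal/mol of each other are too close to call; otherwise the more negative one is named as the lower; only the kind of energy changes; level and medium stay B3LYP-D3(BJ)/def2-SVP and the gas phase; the structures of reactants and products were optimised once, at B3LYP-D3(BJ)/def2-SVP, and their harmonic frequencies come from that level too; free energy is meant at 298.15 K, with each molecule as an ideal gas at 1 atm; where one molecule becomes two, vibration is traded for the free motion of a further molecule, and the entropy so gained puts the reaction energy in free energy below the electronic one.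

For the reaction energy in electronic energy the calculation returns 35.8 kcal/mol for the oxazol-2-yl member and 30.8 kcal/mol for the cyanomethyl member: a difference of 5.0 kcal/mol, and the cyanomethyl member lies lower.

In free energy the reaction energy of the oxazol-2-yl member is 21.3 kcal/mol and that of the cyanomethyl member 17.2 kcal/mol, so that the cyanomethyl member lies 4.1 kcal/mol lower.

The cyanomethyl member's reaction energy less the oxazol-2-yl member's equals the energy of an exchange on paper, in which the cyanomethyl member's reaction runs forwards and the oxazol-2-yl member's backwards.

Between electronic energy and free energy the shifts in reaction energy are -14.5 kcal/mol for the oxazol-2-yl member, -13.6 kcal/mol for the cyanomethyl member; that takes the difference from -5.0 kcal/mol to -4.1 kcal/mol: a change of 0.9 kcal/mol.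

In this class, where 320 pairs of 264 reactions are counted, this change of the kind of energy shifts a reaction energy by 14.8 kcal/mol and the difference within a pair by 0.3 kcal/mol, median sizes; in eight pairs out of ten the difference changes by at most 0.7 kcal/mol; for the 192 pairs that can be ranked in electronic energy, the ranking in free energy is the same in 163, reversed in none and too close to call in 29; this pair was itself counted.

In the case of one more pair from this class, take the difference as it stands in electronic energy and use that value in free energy: eight pairs out of ten stay within 0.7 kcal/mol; in 163 of the 192 ranked pairs the lower member stays the same; one reaction energy alone shifts by 14.8 kcal/mol in the median, at least double the 0.3 kcal/mol of a difference; whether the harmonic treatment is right in itself, these counts do not say.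

The rule, applied to this pair, misses by 0.9 kcal/mol, outside the 0.7 kcal/mol allowed; the ranking is the same both times: the cyanomethyl member lies lower in electronic energy and in free energy.

How often such an estimate holds was counted on some computed cases of the class; for further cases it may hold less often.

The electronic reaction energies are better taken from ωB97M-V/def2-TZVP, which on the same geometries gives +29.1 kcal/mol for the oxazol-2-yl member and +25.2 kcal/mol for the cyanomethyl member.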